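Read as drawn, `C[C@@H:9](CC#N)[C:2](=O)[CH:8]=[N+:3]=[N-:7]>>C[C@@H:9](CC#N)[CH:8]=[C:2]=O.[N:3]#[N:7]` has its reacting atoms in a short chain, with the carbonyl carbon C2 standing between C9 on one side and C8 on the other. C8 bears one hydrogen and the diazo group, whose inner nitrogen N3 carries a formal positive charge and whose terminal nitrogen N7 carries a formal negative charge. C9 is a stereocentre with a hydrogen, a methyl group and a cyanomethyl arm, and the carbon of the cyano group stands two bonds from C9. The step drawn here, read from left to right, is a Wolff rearrangement.

One molecule goes in and two come out. Two bonds break in this step: C9-C2 and C8-N3. One bond forms: C9-C8, which moves the stereocentre from C2 onto the neighbouring carbon C8. C2-C8 rises to a double bond. The carbonyl oxygen stays on C2, and no bond of the methyl group or the cyanomethyl arm changes. As drawn, the arrangement at C9 is kept, with C8 standing in the position that C2 held.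

The organic product, `C[C@H:9]([CH:8]=[C:2]=O)CC#N`, is a ketene: C8 now bears C9 and its hydrogen, and C2 bears C8 and the oxygen, with a double bond to each. The nitrogen atoms N3 and N7 leave as `[N:3]#[N:7]`, in which N3-N7 is drawn as a triple bond and neither atom has a formal charge.

Counted from the reactant at its lowest located minimum: electronic energies, gas phase, geometries from B3LYP-D3(BJ)/def2-SVP throughout. The barrier of this step: 43.4 kcal/mol at B3LYP/def2-SVP; 43.2 kcal/mol at B3LYP-D3(BJ)/def2-SVP; the move, -0.2 kcal/mol. Of its class 97 steps are computed alike: for them that move has a median of 0.0 kcal/mol, and eight of ten lie between -0.7 kcal/mol and +0.8 kcal/mol: this step lies inside that span. The class's median move, 0.0 kcal/mol, is small: what counts on a next step of this class computed alike is the allowance: the barrier at B3LYP/def2-SVP with the median added came within 0.8 kcal/mol of the barrier at B3LYP-D3(BJ)/def2-SVP in eight of ten or more of these steps. This step's own sum, 43.4 kcal/mol, misses its barrier at B3LYP-D3(BJ)/def2-SVP by 0.2 kcal/mol: within the allowance. With the geometries unchanged, a better level, ωB97M-V/def2-TZVP, gives this step a barrier of 33.5 kcal/mol.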